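Question: what does "the barrier" mean for the cycloaddition of `[CH2:8]=[CH:1][C:6](=[CH2:3])C(F)(F)F` with `[CH2:9]=[CH:2][N+](=O)[O-]`, and how does the number depend on the kind of energy and on the starting point of the count?

As drawn, the trifluoromethyl group sits on C6, an inner carbon of the four-carbon chain C8, C1, C6, C3, whose ends C8 and C3 are methylene groups. In the other molecule the nitro group sits on C2, and C9 is a methylene end. C8-C2 forms and C3-C9 forms, so a six-membered carbon ring closes. C1-C6 rises to a double bond, while C8-C1, C6-C3 and C2-C9 drop to single bonds. The product is `O=[N+]([O-])[C@@H]1CC=C(C(F)(F)F)CC1`. The calculated saddle point is the exo one.

The forecaster reasoned that the nitro group should keep its alkene reactive. It reasoned that the trifluoromethyl group would pull electron density out of the other partner, so that the pairing should be a poorer one and the barrier would stand above that of the parent hydrocarbon. For the reaction energy the forecaster argued that two pi bonds would be traded for two sigma bonds, and it expected the two substituents to change the balance only slightly.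

On conventions, energies are given in electronic energy at ωB97M-V/def2-TZVP//B3LYP-D3(BJ)/def2-SVP in the gas phase, unless something else is named, and a barrier is counted from the separated molecules. The calculation finds a barrier of 14.6 kcal/mol in electronic energy above the separated molecules at ωB97M-V/def2-TZVP//B3LYP-D3(BJ)/def2-SVP in the gas phase. The blind forecast of 18.0 kcal/mol for the barrier in electronic energy above the separated molecules at ωB97M-V/def2-TZVP//B3LYP-D3(BJ)/def2-SVP in the gas phase came out 3.4 kcal/mol too high. The product side closes with a reaction energy in electronic energy between the separate, relaxed molecules of the two sides at ωB97M-V/def2-TZVP//B3LYP-D3(BJ)/def2-SVP in the gas phase that comes to -53.4 kcal/mol. As to this energy, the blind forecast of -40.0 kcal/mol for the reaction energy in electronic energy between the separate, relaxed molecules of the two sides at ωB97M-V/def2-TZVP//B3LYP-D3(BJ)/def2-SVP in the gas phase came out 13.4 kcal/mol too high.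

Now the kind of energy. With vibrations included, the same saddle point has a barrier of 16.4 kcal/mol in electronic energy with zero-point energy above the separated molecules at ωB97M-V/def2-TZVP//B3LYP-D3(BJ)/def2-SVP in the gas phase. Next comes a barrier of 15.6 kcal/mol in enthalpy above the separated molecules at ωB97M-V/def2-TZVP//B3LYP-D3(BJ)/def2-SVP in the gas phase. The free-energy count yields a barrier of 29.2 kcal/mol in free energy (harmonic, 1 atm) above the separated molecules at ωB97M-V/def2-TZVP//B3LYP-D3(BJ)/def2-SVP in the gas phase. The treatment of low modes after Grimme gives each vibration an entropy between that of a harmonic oscillator and that of a free rotor, closer to the rotor the softer the vibration is, while zero-point energy and enthalpy stay harmonic. Treated that way, the step has a barrier of 30.0 kcal/mol in free energy (low modes after Grimme, 1 atm) above the separated molecules at ωB97M-V/def2-TZVP//B3LYP-D3(BJ)/def2-SVP in the gas phase. A change of standard state leads to a barrier of 28.1 kcal/mol in free energy (low modes after Grimme, 1 M) above the separated molecules at ωB97M-V/def2-TZVP//B3LYP-D3(BJ)/def2-SVP in the gas phase.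

Finally the starting point. The two molecules form a complex on the way in, and from that zero the computed value is a barrier of 18.8 kcal/mol in electronic energy above the complex of the two partners at ωB97M-V/def2-TZVP//B3LYP-D3(BJ)/def2-SVP in the gas phase. For the geometry level, counted from the complex of the two partners the barrier in electronic energy at B3LYP-D3(BJ)/def2-SVP in the gas phase is 5.8 kcal/mol higher than counted from the separated molecules. Keep basis-set superposition in mind: with a double-zeta basis, partners that sit close use each other's basis functions, so the complex and the saddle point both come out a few kcal/mol too low relative to the separated molecules.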